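In `C[Si](C)(C)C[C:6]#[CH:7].C[S:5][OH:4]>>C[Si](C)(C)C[C:6](=[CH2:7])[S@@:5](C)=[O:4]` two bonds have to form, C7-H4 and C6-S5, and one has to break, O4-H4. H4 moves from O4 to C7, the terminal alkyne carbon, and S5 attaches to C6, the carbon bearing the trimethylsilylmethyl group. O4 stays on S5 as the sulfoxide oxygen. C7-C6 is drawn triple on the left and double on the right, and O4-S5 single on the left and double on the right. The step drawn here, read from left to right, is a syn addition of a sulfenic acid to an alkyne over five centres, giving the vinyl sulfoxide.

How high is the barrier of this step, and how much of that height is a matter of what one chooses to count?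

What follows is electronic energy at ωB97M-V/def2-TZVP on geometries from B3LYP-D3(BJ)/def2-SVP in the gas phase, with each barrier counted from the separated molecules, wherever nothing else is named. On that footing the step faces a 13.7 kcal/mol barrier in electronic energy above the separated molecules at ωB97M-V/def2-TZVP//B3LYP-D3(BJ)/def2-SVP in the gas phase.

What happens to that number once the vibrations enter? Next comes a 12.1 kcal/mol barrier in electronic energy with zero-point energy above the separated molecules at ωB97M-V/def2-TZVP//B3LYP-D3(BJ)/def2-SVP in the gas phase. After it stands an 11.4 kcal/mol barrier in enthalpy above the separated molecules at ωB97M-V/def2-TZVP//B3LYP-D3(BJ)/def2-SVP in the gas phase. The step then shows a 24.5 kcal/mol barrier in free energy (harmonic, 1 atm) above the separated molecules at ωB97M-V/def2-TZVP//B3LYP-D3(BJ)/def2-SVP in the gas phase. The treatment of low modes after Grimme gives each vibration an entropy between that of a harmonic oscillator and that of a free rotor, the closer to the rotor the softer the vibration, while zero-point energy and enthalpy stay harmonic. That treatment gives a 25.3 kcal/mol barrier in free energy (low modes after Grimme, 1 atm) above the separated molecules at ωB97M-V/def2-TZVP//B3LYP-D3(BJ)/def2-SVP in the gas phase.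

Which standard state is chosen is the remaining question about the kind of energy. The other standard state gives a 22.6 kcal/mol barrier in free energy (harmonic, 1 M) above the separated molecules at ωB97M-V/def2-TZVP//B3LYP-D3(BJ)/def2-SVP in the gas phase. With the low modes treated as just described, it gives a 23.4 kcal/mol barrier in free energy (low modes after Grimme, 1 M) above the separated molecules at ωB97M-V/def2-TZVP//B3LYP-D3(BJ)/def2-SVP in the gas phase.

What do other levels give on the same geometries? The barrier in electronic energy above the separated molecules in the gas phase, always with the saddle point and the minima on both sides as optimised at B3LYP-D3(BJ)/def2-SVP, comes to 7.1 kcal/mol at B3LYP-D3(BJ)/def2-SVP, 16.6 kcal/mol at ωB97X-D/6-311+G(d,p), 12.8 kcal/mol at ωB97X-D/def2-SVP, 13.9 kcal/mol at ωB97X-D/def2-TZVP and 13.7 kcal/mol at ωB97M-V/def2-TZVP. Against the level of the geometries themselves, each shift can be read singly. Set against B3LYP-D3(BJ)/def2-SVP, ωB97X-D/def2-SVP//B3LYP-D3(BJ)/def2-SVP raises the barrier, counted from the separated molecules, by 5.7 kcal/mol; both barriers are in electronic energy in the gas phase. Next, set against B3LYP-D3(BJ)/def2-SVP, ωB97X-D/def2-TZVP//B3LYP-D3(BJ)/def2-SVP raises the barrier, counted from the separated molecules, by 6.8 kcal/mol; both barriers are in electronic energy in the gas phase. Then, set against B3LYP-D3(BJ)/def2-SVP, ωB97X-D/6-311+G(d,p)//B3LYP-D3(BJ)/def2-SVP raises the barrier, counted from the separated molecules, by 9.5 kcal/mol; both barriers are in electronic energy in the gas phase.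

What does a surrounding continuum do to the barrier? At B3LYP-D3(BJ)/def2-SVP, in electronic energy, a conductor-like polarizable continuum model of toluene in place of the gas phase raises the barrier, counted from the separated molecules, by 1.6 kcal/mol. In turn, at B3LYP-D3(BJ)/def2-SVP, in electronic energy, the SMD (solvation model based on density) continuum model of toluene in place of the gas phase raises the barrier, counted from the separated molecules, by 1.6 kcal/mol. Turning to the second solvent, at B3LYP-D3(BJ)/def2-SVP, in electronic energy, a conductor-like polarizable continuum model of acetonitrile in place of the gas phase raises the barrier, counted from the separated molecules, by 2.7 kcal/mol. Then, at B3LYP-D3(BJ)/def2-SVP, in electronic energy, the SMD (solvation model based on density) continuum model of acetonitrile in place of the gas phase raises the barrier, counted from the separated molecules, by 2.8 kcal/mol.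

Where does the step lead? It ends with a -22.6 kcal/mol reaction energy in electronic energy between the minima at the two ends of the path at ωB97M-V/def2-TZVP//B3LYP-D3(BJ)/def2-SVP in the gas phase. The path closes with a -14.7 kcal/mol reaction energy in electronic energy between the minima at the two ends of the path at B3LYP-D3(BJ)/def2-SVP in the gas phase.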